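Start with what you can read off the drawing, the groups on and next to the reacting atoms: `[H]/[N:6]=[CH:5]/C(O)[C:4](N)([OH:9])[C:7](=C)O>>C=[C:7](O)[CH:5](C(O)[C:4](N)=[O:9])[NH2:6]`. The bonds that change in this step: a carbon-carbon bond forms, a hydrogen-nitrogen bond forms, a carbon-carbon bond breaks, a hydrogen-oxygen bond breaks, a carbon-oxygen single bond becomes a double bond and a carbon-nitrogen double bond becomes a single bond; the members of its class, steps that start from one molecule, drawn from a public data set and recomputed here, share this pattern. In the steps of one class the same bonds change and the same ones share an atom; the members have at most 10 non-hydrogen atoms.

What do you find on C4 in the reactant? Four groups: an amino group, the hydroxyl group made of O9 and H9, the carbon C7, and a carbon with a hydroxyl group of its own. That hydroxyl-bearing carbon carries one hydrogen and links C4 to C5. And C5? It carries one hydrogen and a double bond to N6, and N6 carries one hydrogen, so this end of the chain is an imine. What is C7? It bears a hydroxyl group and a double bond to a methylene end, so it is an enol carbon. The reactant is an open chain, with no ring as drawn.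

Which atoms react? There are six: O9, H9, N6, C5, C7 and C4. At the saddle point these reacting atoms form a ring of six atoms.

What happens at C7? C4-C7 breaks and C5-C7 forms. What happens at H9? O9-H9 breaks and N6-H9 forms. C4-O9 rises to a double bond, and C5-N6 drops to a single bond.

What is new in the product, `C=[C:7](O)[CH:5]([NH2:6])C(O)[C:4](N)=[O:9]`? It is again an open chain. C4 is now the carbon of an amide group, and C5 now bears the enol carbon C7 and an amino group, whose nitrogen N6 holds the former H9.

In this class one molecule passes through the saddle point; level, geometries and harmonic frequencies: B3LYP-D3(BJ)/def2-SVP; an ideal gas, 298.15 K, 1 atm; barriers count from the minimum at the reactant end of the path. A free energy of activation holds more than the electronic barrier: the changes in zero-point energy and thermal enthalpy, and the entropy change times minus the temperature. This step's barrier: 52.0 kcal/mol in electronic energy, 49.7 kcal/mol in free energy; the correction is -2.3 kcal/mol. Over 30 counted steps of the class: a median correction of -2.8 kcal/mol, -4.2 kcal/mol to -1.8 kcal/mol for four in five; this step's correction lies inside that range. The rule to carry over: electronic barrier less 2.8 kcal/mol gives the barrier in free energy, within 1.4 kcal/mol for at least four in five counted steps. For this step the median correction gives 49.2 kcal/mol, the computed barrier 49.7 kcal/mol: a gap of 0.5 kcal/mol, inside the margin.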